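How high is the barrier for `C[C:7](=[NH:1])[O:4][CH2:3]/[CH:2]=[CH:9]/c1cccc([N+](=O)[O-])c1>>C[C:7]([NH:1][C@@H:9](c1cccc([N+](=O)[O-])c1)[CH:2]=[CH2:3])=[O:4]`, and what does its transition state look like?

On seeing these structures, the forecaster thought of the aryl ring on C9, which should conjugate with the alkene in the reactant and should lose that conjugation in the product. That loss was expected to raise the barrier somewhat.

Let us pause here and name the step. The step drawn here, read from left to right, is a [3,3]-sigmatropic rearrangement of an allylic imidate to an amide (the Overman type). Now read the drawing atom by atom. O4 links C7 to C3, C3 is joined to the alkene C2-C9, and N1 sits on C7 as an imine nitrogen. As drawn, N1-C9 forms and O4-C3 breaks. C7-O4 rises to a double bond and C3-C2 rises to a double bond, while N1-C7 drops to a single bond and C2-C9 drops to a single bond. Anyone can see all of that on the page, and the rest of this first part is expectation.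

The forecaster judged that the change from imidate to amide would pay back the lost conjugation. The nitro group on the ring was thought to withdraw electrons. The forecaster pictured a transition state with some ion-pair character, and it pictured the allyl part as partly positive and the imidate nitrogen as partly negative. It argued that an electron-poor aryl group on C9 would disfavour that polarization slightly. The barrier was therefore expected to sit a little above that of an unsubstituted system.

Turning to geometry, the forecaster reasoned that the primary allylic carbon C3 would be readily released from oxygen. It reasoned that the secondary benzylic carbon C9 would stabilize developing positive charge and that the new bond to nitrogen would form long. The forecaster expected N1-C9 to be the longer of the two partial bonds. The forecaster judged that the reaction should be exothermic with both partial bonds roughly equally made, and it concluded that the transition state would be central.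

Now let us see what the calculation says, beginning with the height of the climb. Energies are given in electronic energy at ωB97M-V/def2-TZVP//B3LYP-D3(BJ)/def2-SVP in the gas phase and a barrier is counted from the minimum at the reactant end of the path, unless something else is named. For this shift the calculation gives a barrier that comes to 41.5 kcal/mol above the minimum at the reactant end of the path, in electronic energy at ωB97M-V/def2-TZVP//B3LYP-D3(BJ)/def2-SVP in the gas phase. The blind forecast of 28.0 kcal/mol for the barrier in electronic energy above the minimum at the reactant end of the path at ωB97M-V/def2-TZVP//B3LYP-D3(BJ)/def2-SVP in the gas phase was 13.5 kcal/mol too low. Next comes a reaction energy that comes to -10.9 kcal/mol between the minima at the two ends of the path, in electronic energy at ωB97M-V/def2-TZVP//B3LYP-D3(BJ)/def2-SVP in the gas phase.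

Now the saddle point itself, where the six atoms O4, C3, C2, C9, N1 and C7 lie roughly as in the chair form of cyclohexane. Look at the carbon-oxygen bond that breaks: the reactant has an O4-C3 distance of 1.44 Å at the reactant end of the path, and the saddle point has an O4-C3 distance of 1.98 Å at the transition state. The forecast of 2.02 Å for O4-C3 was 0.04 Å too long, which counts as a hit. Now the new bond to nitrogen: the path ends with an N1-C9 distance of 1.47 Å at the product end of the path, and the optimised saddle point has an N1-C9 distance of 2.15 Å at the transition state. The forecast of 2.25 Å for N1-C9 was 0.10 Å too long, which counts as a hit.

How far has each bond come at that point? Charges are IAO charges and bond orders are Wiberg bond orders in the IAO basis, at B3LYP-D3(BJ)/def2-SVP. The two bonds drawn as forming and breaking show a bond order of 0.33 for N1-C9 at the transition state and a bond order of 0.37 for O4-C3. On the side of C7 stand a bond order of 1.38 for C7-O4 and a bond order of 1.50 for N1-C7. The allyl carbons carry a bond order of 1.45 for C3-C2 and a bond order of 1.42 for C2-C9. N1-C9 has covered 34% of the way to its product bond order, and O4-C3 has covered 59% of the way to its product bond order. On average the two forming and breaking bonds stand at 47% of their change in bond order. At the transition state, O4-C3 is further along than N1-C9, with a synchronicity of 0.74 at the transition state. The path has a single stage. The blind forecast that the transition state would be central holds: this is a central transition state.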